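`CCC/[N:3]=[C:4](\C)[CH:2]=[C:5](C)[CH3:6]>>CCC[NH:3]/[C:4](C)=[CH:2]\[C:5](C)=[CH2:6]`

`C[C:5]([CH3:6])=[CH:2]/[C:4](C)=[N:3]/c1ccncc1>>C[C:5](=[CH2:6])/[CH:2]=[C:4](/C)[NH:3]c1ccncc1`

Read from left to right, both reactions drawn here are of one class: each is a [1,5] sigmatropic shift of hydrogen from a methyl group, cis to the imine carbon and facing the lone pair of nitrogen, to the nitrogen of a 1-azadiene, giving a dienamine.

One group is changed between the two structures, the one on N3: the propyl member carries an unbranched three-carbon chain there, and the 4-pyridyl member carries a pyridine ring, bound through the carbon opposite its ring nitrogen. The rest of each reactant is one shared skeleton: N3 is double-bonded to C4, C4 is single-bonded to C2, and C2 is double-bonded to C5. C4 carries a methyl group; C5 carries a methyl group and also C6, a further methyl carbon that holds H6. In both reactions H6-N3 forms and H6-C6 breaks. C4-N3 drops to a single bond, C2-C4 rises to a double bond, C5-C2 drops to a single bond and C6-C5 rises to a double bond. N3, the atom bearing the changed group, gains a bond to H6, and no bond inside the propyl chain or the pyridine ring changes as drawn. Each product is a dienamine in which N3 bears the former H6, the changed group and C4, with C6 as the methylene end of the diene.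

Every barrier below is computed at B3LYP-D3(BJ)/def2-SVP in the gas phase; the zero of both barriers is the reactant at its lowest located minimum; which barrier is the lower is said only for gaps over 1.0 kcal/mol; both kinds of energy rest on the geometries computed at B3LYP-D3(BJ)/def2-SVP, and the harmonic frequencies are computed there too; 298.15 K and 1 atm, ideal gas, are the conditions of the free energies.

The barriers in electronic energy are 23.6 kcal/mol for the propyl member and 24.8 kcal/mol for the 4-pyridyl member: the two lie 1.2 kcal/mol apart, and the propyl member has the lower barrier.

In free energy one finds a barrier of 22.3 kcal/mol for the propyl member and of 23.2 kcal/mol for the 4-pyridyl member: the two lie 0.9 kcal/mol apart, too close to call.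

From electronic energy to free energy the propyl member's barrier moves by -1.3 kcal/mol and the 4-pyridyl member's by -1.6 kcal/mol; the gap between the two, counted as the 4-pyridyl member's barrier less the propyl member's, changes from +1.2 kcal/mol to +0.9 kcal/mol, by 0.3 kcal/mol.

Taking the counted pairs of the class together, 188 pairs of 146 reactions, a gap moves by 0.3 kcal/mol in the median where a barrier moves by 1.9 kcal/mol (sizes alone), and by 0.7 kcal/mol or less in eight pairs of ten; taken over the 106 pairs whose gap is called in electronic energy: the same order in free energy in 91, the other order in none, too close to call in 15; this pair is among those counted.

Turning to a further pair of the class, carry the gap over from electronic energy to free energy unchanged and allow 0.7 kcal/mol, which covers eight cases of ten; against a gap's 0.3 kcal/mol, a barrier's own median move is 1.9 kcal/mol: twice as much or more; what is counted is what the change of the kind of energy does to a pair's gap, not the error of the harmonic treatment.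

Here the gap moves by 0.3 kcal/mol, which is within the allowance of 0.7 kcal/mol; the propyl member has the lower barrier in electronic energy; in free energy the two are too close to call.

How often such an estimate holds was counted on some computed cases of the class; for further cases it may hold less often.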